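`Fc1cccc(/[N:6]=[CH:7]/[C:8](C(F)(F)F)=[N+:9]=[N-:4])c1`

A: N6 carries a fluorinated aryl ring, C7 carries one hydrogen, and C8 carries the trifluoromethyl group next to the diazo unit of N9 and N4. Here is the step as drawn: `Fc1cccc(/[N:6]=[CH:7]/[C:8](C(F)(F)F)=[N+:9]=[N-:4])c1>>Fc1cccc(-[n:6]2[n:4][n:9][c:8](C(F)(F)F)[cH:7]2)c1`

B: Which bond is new?

A: N6-N4 forms, and no bond breaks in the drawing. The product holds a five-membered ring, with the aryl group on one ring nitrogen and the trifluoromethyl group on a ring carbon.

B: So what do we call it?

A: The step drawn here, read from left to right, is a ring closure of an alpha-diazoimine to a 1,2,3-triazole.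

B: What would one expect from the structures alone?

A: The forecaster reasoned that the imine as drawn already brings N6 toward N4. It expected the barrier to come mostly from bending the linear diazo unit and twisting the imine out of conjugation with the aryl ring.

B: And the end of the step?

A: The forecaster argued that turning a diazo group and an imine into an aromatic ring with a new sigma bond should put the step downhill.

B: Then let us have the energies. What is the convention?

A: The level is ωB97M-V/def2-TZVP//B3LYP-D3(BJ)/def2-SVP in the gas phase, the energies are given in electronic energy and a barrier is counted from the reactant at its lowest located minimum, unless something else is named.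

B: How high is the barrier?

A: The calculation arrives at an 8.7 kcal/mol barrier in electronic energy above the reactant at its lowest located minimum at ωB97M-V/def2-TZVP//B3LYP-D3(BJ)/def2-SVP in the gas phase. The blind forecast of 17.0 kcal/mol for the barrier in electronic energy above the reactant at its lowest located minimum at ωB97M-V/def2-TZVP//B3LYP-D3(BJ)/def2-SVP in the gas phase turned out 8.3 kcal/mol too high.

B: That is the bare electronic energy. What comes next?

A: Zero-point energy brings an 8.5 kcal/mol barrier in electronic energy with zero-point energy above the reactant at its lowest located minimum at ωB97M-V/def2-TZVP//B3LYP-D3(BJ)/def2-SVP in the gas phase. Enthalpy gives a 7.9 kcal/mol barrier in enthalpy above the reactant at its lowest located minimum at ωB97M-V/def2-TZVP//B3LYP-D3(BJ)/def2-SVP in the gas phase. The free energy appears as a 9.1 kcal/mol barrier in free energy (harmonic, 1 atm) above the reactant at its lowest located minimum at ωB97M-V/def2-TZVP//B3LYP-D3(BJ)/def2-SVP in the gas phase. Treating the low modes after Grimme leaves a 9.1 kcal/mol barrier in free energy (low modes after Grimme, 1 atm) above the reactant at its lowest located minimum at ωB97M-V/def2-TZVP//B3LYP-D3(BJ)/def2-SVP in the gas phase.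

B: And the standard state?

A: A free energy for a dissolved species refers to a standard state of unit molar concentration, and not to a standard pressure. The harmonic treatment then has a 9.1 kcal/mol barrier in free energy (harmonic, 1 M) above the reactant at its lowest located minimum at ωB97M-V/def2-TZVP//B3LYP-D3(BJ)/def2-SVP in the gas phase. With the Grimme treatment the step shows a 9.1 kcal/mol barrier in free energy (low modes after Grimme, 1 M) above the reactant at its lowest located minimum at ωB97M-V/def2-TZVP//B3LYP-D3(BJ)/def2-SVP in the gas phase.

B: Same geometries, other levels?

A: On the geometries optimised at B3LYP-D3(BJ)/def2-SVP, the saddle point's and those of the minima on both sides, the barrier in electronic energy above the reactant at its lowest located minimum in the gas phase comes to 6.0 kcal/mol at B3LYP-D3(BJ)/def2-SVP, 5.9 kcal/mol at B3LYP-D3(BJ)/6-31G(d), 10.2 kcal/mol at M06-2X/6-311+G(d,p) and 8.7 kcal/mol at ωB97M-V/def2-TZVP. From B3LYP-D3(BJ)/def2-SVP to B3LYP-D3(BJ)/6-31G(d)//B3LYP-D3(BJ)/def2-SVP the barrier, counted from the reactant at its lowest located minimum, moves by 0.1 kcal/mol: the two values count as about the same; both barriers are in electronic energy in the gas phase. From B3LYP-D3(BJ)/def2-SVP to M06-2X/6-311+G(d,p)//B3LYP-D3(BJ)/def2-SVP the barrier, counted from the reactant at its lowest located minimum, rises by 4.2 kcal/mol; both barriers are in electronic energy in the gas phase.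

B: And with a continuum medium around the molecule?

A: Four treatments are available. At B3LYP-D3(BJ)/def2-SVP, in electronic energy, a conductor-like polarizable continuum model of acetonitrile in place of the gas phase moves the barrier, counted from the reactant at its lowest located minimum, by 0.4 kcal/mol: the two values count as about the same. Next, at B3LYP-D3(BJ)/def2-SVP, in electronic energy, the SMD (solvation model based on density) continuum model of acetonitrile in place of the gas phase moves the barrier, counted from the reactant at its lowest located minimum, by 0.2 kcal/mol: the two values count as about the same. Then, at B3LYP-D3(BJ)/def2-SVP, in electronic energy, a conductor-like polarizable continuum model of toluene in place of the gas phase moves the barrier, counted from the reactant at its lowest located minimum, by 0.2 kcal/mol: the two values count as about the same. Lastly, at B3LYP-D3(BJ)/def2-SVP, in electronic energy, the SMD (solvation model based on density) continuum model of toluene in place of the gas phase moves the barrier, counted from the reactant at its lowest located minimum, by 0.4 kcal/mol: the two values count as about the same.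

B: Where does the step lead?

A: The path ends with a -23.6 kcal/mol reaction energy in electronic energy between the minima at the two ends of the path at ωB97M-V/def2-TZVP//B3LYP-D3(BJ)/def2-SVP in the gas phase. The step also shows a -19.3 kcal/mol reaction energy in electronic energy between the minima at the two ends of the path at B3LYP-D3(BJ)/def2-SVP in the gas phase.

B: And between the lowest minima?

A: That comparison has a -23.6 kcal/mol reaction energy in electronic energy between the reactant and the product, each at its lowest located minimum at ωB97M-V/def2-TZVP//B3LYP-D3(BJ)/def2-SVP in the gas phase. On the reaction energy, the blind forecast of -35.0 kcal/mol for the reaction energy in electronic energy between the reactant and the product, each at its lowest located minimum at ωB97M-V/def2-TZVP//B3LYP-D3(BJ)/def2-SVP in the gas phase turned out 11.4 kcal/mol too low.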